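Exam question: at the transition state of this step, what distance separates the atoms of each new carbon-carbon bond, and how high is the barrier?

The reaction as drawn is `CCCCCCC/[CH:5]=[CH:7]/C(=O)N1CCCCC1.C1[CH:6]=[CH:8][CH:3]=[CH:4]1.FC(F)(F)c1cc(NC(=S)Nc2cc(C(F)(F)F)cc(C(F)(F)F)c2)cc(C(F)(F)F)c1>>CCCCCCC[C@@H:5]1[C@@H:7](C(=O)N2CCCCC2)[C@@H:4]2C[C@H:6]1[CH:8]=[CH:3]2.FC(F)(F)c1cc(NC(=S)Nc2cc(C(F)(F)F)cc(C(F)(F)F)c2)cc(C(F)(F)F)c1`. Read left to right, the step is a Diels-Alder reaction of an unsaturated carbonyl compound with a thiourea beside it.

The answer begins with the drawn structures. In the substrate, C5 and C7 are joined by the double bond. C5 bears a heptyl chain, and C7 bears a carbonyl group whose carbon is also bonded to the nitrogen of a piperidine ring. In the cyclopentadiene, C6=C8 and C3=C4 are the double bonds, C8-C3 is the single bond between them, and a methylene carbon closes the ring between C6 and C4. The diaryl thiourea is drawn the same on both sides of the arrow; each of its nitrogen atoms carries a hydrogen and an aryl ring with trifluoromethyl groups.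

C5-C6 and C7-C4 form. C5-C7, C6-C8 and C3-C4 each drop to a single bond, and C8-C3 rises to a double bond. Both energies and geometries were produced by OrbMol v2, a neural network potential. The potential aims to copy ωB97M-V with def2-TZVPD. A small network trained on like steps at the potential's target DFT level corrected both geometries and energies.

With a chain on C5 and a carbonyl group on C7, do the new bonds differ at the transition state? The computed structure has lengths of 2.07 Å for C5-C6 and 2.38 Å for C7-C4 at the saddle. The product has a C5-C6 separation of 1.56 Å in the path's last minimum and a C7-C4 distance of 1.57 Å at the product end of the path.

How far has each bond changed at the saddle point? In this answer, GFN2-xTB yielded the bond orders, of Wiberg's kind. The new bonds show a bond order of 0.40 for C5-C6 in the transition state and a bond order of 0.24 for C7-C4. The alkene of the substrate shows a bond order of 1.44 for C5-C7. The ring of the cyclopentadiene shows a bond order of 1.42 for C6-C8, a bond order of 1.51 for C3-C4 and a bond order of 1.39 for C8-C3.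

Now the energies. For these energies, counting starts at the minimum at the start of the path, with gas-phase electronic energy; in that minimum the molecules form a single complex.

How high is the barrier? The computation yields an activation barrier of 19.1 kcal/mol. The barrier counts from one arrangement and conformer of the partners, and a lower one may exist.

Where does the step come out? The computed balance is an energy of reaction of -23.2 kcal/mol, between the path's two minima, where the products remain together as one complex. Not drawn is a hydrogen bond at all three points, from a hydrogen on nitrogen of the diaryl thiourea to a carbonyl oxygen. The drawing leaves out a hydrogen bond from another hydrogen on nitrogen of the diaryl thiourea to a carbonyl oxygen, present at all three points. The carbonyl group on the alkene lies under the diene (endo), and the other approach is not told here.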